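In the step `N[c:6]1o[n:1][cH:7][cH:3]1>>N[C:6]12O[N:1]1[CH:7]=[CH:3]2`, an amino group sits on C6, and C6 is bonded to the ring oxygen and to C3. What changes in this step is this: a carbon-nitrogen bond forms, an aromatic carbon-carbon bond becomes a double bond, an aromatic carbon-carbon bond becomes a single bond, an aromatic carbon-nitrogen bond becomes a single bond, an aromatic carbon-oxygen bond becomes a single bond and an aromatic nitrogen-oxygen bond becomes a single bond; the class of this step holds steps that start from one molecule, taken from two public data sets and computed anew, that share one pattern of such changes with it. The sorting looks at the changing bonds and at which of them share an atom, at nothing beyond in the molecule; the members hold up to 10 non-hydrogen atoms. The reactant `N[c:6]1[cH:3][cH:7][n:1]o1` is an isoxazole: a five-membered aromatic ring in which the oxygen is bonded to C6 and to N1, N1 to C7, C7 to C3, and C3 to C6. C7 and C3 each carry one hydrogen, and N1 carries none. One molecule gives one molecule with the same atoms, so the step is an isomerisation. C6 and N1 are the two ring atoms linked through the oxygen alone on one side and through C3 and C7 on the other. The new bond C6-N1 forms between them across the ring; C6-C3 and C7-N1 each drop to a single bond, and C7-C3 rises to a double bond. The product `N[C:6]12[CH:3]=[CH:7][N:1]1O2` is bicyclic, with two rings fused along the new bond: a three-membered ring of C6, N1 and the oxygen, and a four-membered ring of C6, N1, C7 and C3 that holds the double bond. C6 now bears four single bonds, to the amino nitrogen, the oxygen, N1 and C3, and N1 bears three, to C6, the oxygen and C7. In this class one molecule passes through the saddle point; its barriers here are measured from the minimum at the reactant end of the path, at B3LYP-D3(BJ)/def2-SVP, on that level's own geometries and harmonic frequencies, the gas ideal at 1 atm, 298.15 K. Three terms lead from the electronic barrier to the free energy of activation: zero-point energy, thermal enthalpy, and minus the temperature times the entropy, each as a change. In free energy the barrier of this step reads 80.0 kcal/mol, in electronic energy 82.6 kcal/mol: they differ by the correction, -2.6 kcal/mol. 32 steps of the class are counted: their median correction is -3.5 kcal/mol, and four of five run from -4.0 kcal/mol to -2.4 kcal/mol; this step's correction lies inside that range. For a further step of the class: its electronic barrier less 3.5 kcal/mol, margin 1.1 kcal/mol: enough in at least four of five counted steps. For this step the median correction gives 79.1 kcal/mol, the computed barrier 80.0 kcal/mol: a gap of 0.9 kcal/mol, inside the margin.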